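`COc1ccc(/[CH:4]=[N+:3](/C)[O-:1])cc1.C[C:5]#[CH:8]`

Bonds to be made: C4-C8 forms and O1-C5 forms. That is all the drawing asks to be made; no bond is cut outright. The partners are `COc1ccc(/[CH:4]=[N+:3](/C)[O-:1])cc1`, where C4 is doubly bonded to N3 and N3 carries the formal plus charge next to the negative O1, and `[CH:8]#[C:5]C`, where C5 holds the methyl group and C8 is the end with the hydrogen. With labels, the whole step is `COc1ccc(/[CH:4]=[N+:3](/C)[O-:1])cc1.C[C:5]#[CH:8]>>COc1ccc([C@@H:4]2[N:3](C)[O:1][C:5](C)=[CH:8]2)cc1`. C4-N3 drops to a single bond, and C8-C5, a triple bond at the start, is a double bond in `COc1ccc([C@H:4]2[CH:8]=[C:5](C)[O:1][N:3]2C)cc1`. At the saddle point the reacting atoms O1, N3, C4, C8 and C5 form a ring of five atoms.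

Note to self on the setup: the saddle point and the minima on both sides were optimised at B3LYP-D3(BJ)/def2-SVP, and every other level is a single point on those geometries. The convention for everything below: the level is B3LYP-D3(BJ)/def2-SVP in the gas phase and the energies are given in electronic energy, unless something else is named; a barrier is counted from the separated molecules.

Questions to answer. How high is the barrier at the level of the geometries? What do the other two levels give for it? How far does each number move against the starting one?

For the geometry's own level the calculation gives a barrier of 12.4 kcal/mol in electronic energy above the separated molecules at B3LYP-D3(BJ)/def2-SVP in the gas phase. Next in line, the calculation gives a barrier of 14.4 kcal/mol in electronic energy above the separated molecules at M06-2X/def2-SVP//B3LYP-D3(BJ)/def2-SVP in the gas phase. The third level, which also changes the basis set, gives a barrier of 16.4 kcal/mol in electronic energy above the separated molecules at ωB97M-V/def2-TZVP//B3LYP-D3(BJ)/def2-SVP in the gas phase.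

Now the reaction energies, same order of levels. The calculation gives a reaction energy in electronic energy between the separate, relaxed molecules of the two sides at B3LYP-D3(BJ)/def2-SVP in the gas phase that comes to -43.5 kcal/mol. Then comes a reaction energy in electronic energy between the separate, relaxed molecules of the two sides at M06-2X/def2-SVP//B3LYP-D3(BJ)/def2-SVP in the gas phase that comes to -48.6 kcal/mol. The third entry is a reaction energy in electronic energy between the separate, relaxed molecules of the two sides at ωB97M-V/def2-TZVP//B3LYP-D3(BJ)/def2-SVP in the gas phase that comes to -46.5 kcal/mol.

Back to the barrier, now as shifts, again in the same order. According to the calculation, in electronic energy in the gas phase, the change from B3LYP-D3(BJ)/def2-SVP to M06-2X/def2-SVP//B3LYP-D3(BJ)/def2-SVP raises the barrier, counted from the separated molecules, by 2.0 kcal/mol. For the other level, in electronic energy in the gas phase, the change from B3LYP-D3(BJ)/def2-SVP to ωB97M-V/def2-TZVP//B3LYP-D3(BJ)/def2-SVP raises the barrier, counted from the separated molecules, by 4.0 kcal/mol.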